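In `N#Cc1cccc([CH2:8][OH:9])c1.C[C:3](C(F)(F)F)=[O:1]>>N#Cc1cccc([CH:8]=[O:9])c1.C[C@H:3](C(F)(F)F)[OH:1]`, the bonds H8-C3 and H9-O1 have to be made, and H8-C8 and O9-H9 have to be broken. As drawn, from left to right, this step is an uncatalysed transfer of two hydrogens from an alcohol to a carbonyl group.

Which molecule holds the two hydrogens at the start? The alcohol `N#Cc1cccc([CH2:8][OH:9])c1` does. Its C8 is a methylene carbon that carries H8, a second hydrogen, the oxygen O9 and a benzene ring of six carbons. O9 carries H9. On the ring, one ring carbon separates the carbon that bears C8 from the carbon that bears the cyano group.

What stands ready to take them? The ketone `C[C:3](=[O:1])C(F)(F)F` does. Its carbonyl carbon C3 carries a methyl group and a trifluoromethyl group and is double-bonded to O1. Neither C3 nor O1 carries a hydrogen.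

Where does each hydrogen end up? H8 passes from carbon to carbon, from C8 to C3. H9 passes from oxygen to oxygen, from O9 to O1. The cyano group, the benzene ring, the methyl group and the trifluoromethyl group have no bond among those that change.

What is new in the products? In the aldehyde `N#Cc1cccc([CH:8]=[O:9])c1`, C8-O9 rises to a double bond, and C8 now bears a single hydrogen beside the ring. In the alcohol `C[C@@H:3]([OH:1])C(F)(F)F`, C3-O1 drops to a single bond, and O1 now bears the former H9. C3 now bears the former H8, O1, the methyl group and the trifluoromethyl group, four different groups, and it is drawn as a stereocentre with one configuration.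

Electronic energies in the gas phase, barriers from the separated molecules; both levels on geometries from B3LYP-D3(BJ)/def2-SVP.

Between B3LYP/def2-SVP and B3LYP-D3(BJ)/def2-SVP this step's barrier moves by -6.3 kcal/mol: from 21.4 kcal/mol to 15.1 kcal/mol. The 51 steps of its class computed alike show -5.2 kcal/mol in the median for that change, eight of ten between -6.9 kcal/mol and -4.1 kcal/mol: this step lies inside that span. What to allow for on a next step of this class computed alike: 1.7 kcal/mol around the barrier at B3LYP/def2-SVP with the class's median added, as in eight of ten or more of these steps. For this step the sum is 16.2 kcal/mol and the barrier at B3LYP-D3(BJ)/def2-SVP 15.1 kcal/mol: 1.1 kcal/mol apart, within the allowance; without the median added the miss is 6.3 kcal/mol; this step is one of the 51 steps counted. This step's barrier is better taken from ωB97M-V/def2-TZVP, which on the same geometries gives 24.9 kcal/mol.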